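`C/[CH:4]=[CH:1]/[CH:7]=[CH2:6].O=C1C=C(Cl)C(=O)[CH:5]=[CH:2]1`

Let me start with what stays put. The partner is the same chlorinated quinone in both reactions, `O=C1[CH:2]=[CH:5]C(=O)C(Cl)=C1`, and the four-carbon diene chain is the same. The same two bonds form: C6-C2 and C4-C5. C7-C1 rises to a double bond. C6-C7, C1-C4 and C2-C5 each drop to a single bond. In both reactions, the reacting atoms form a ring of six atoms, with an exo transition state.

One thing differs: the group on C4. The methyl member uses `[CH2:6]=[CH:7]/[CH:1]=[CH:4]/C`. The fluoro member uses `[CH2:6]=[CH:7]/[CH:1]=[CH:4]/F`. C4 gains a bond in this step. The change therefore sits directly on a reacting atom.

What does this swap do to the barrier? What does it do to the transition state? I fix the energy convention now: what follows is electronic energy at ωB97M-V/def2-TZVP on geometries from B3LYP-D3(BJ)/def2-SVP in the gas phase wherever nothing else is named, with each barrier counted from the separated molecules. On the barrier, going from the methyl member to the fluoro member raises the barrier in electronic energy above the separated molecules at ωB97M-V/def2-TZVP//B3LYP-D3(BJ)/def2-SVP in the gas phase by 2.7 kcal/mol, from 13.9 kcal/mol to 16.6 kcal/mol.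

Now I put the two transition states side by side. For the bonds, by bond order is meant the Wiberg bond order in the IAO basis, at B3LYP-D3(BJ)/def2-SVP. Where on the path do they stand? The transition state is early in both members.

I begin with C4-C5, the new bond at the atom carrying the group. How far has it come in each member, and how far have the two forming bonds come on average? The two members are about the same in the mean share of their change in bond order that the two forming bonds have made and the share of its change in bond order that C4-C5 has made, all at the transition state.

Next I go to the other end of the diene. C6 carries only hydrogens in both members. How far has C6-C2 come? The share of its change in bond order that C6-C2 has made at the transition state of the fluoro member, 38%, is smaller than that at the transition state of the methyl member, 45%.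

How evenly do the two new bonds change? The synchronicity at the transition state of the methyl member, 0.79, is smaller than that at the transition state of the fluoro member, 0.88.

Then I look at where the step ends. Each product has a new six-membered ring, fused to the quinone ring at C2 and C5, with the group still on C4. What does the step release in each case? The reaction energy in electronic energy between the separate, relaxed molecules of the two sides at ωB97M-V/def2-TZVP//B3LYP-D3(BJ)/def2-SVP in the gas phase for the methyl member, -44.0 kcal/mol, is higher than that for the fluoro member, -45.4 kcal/mol.

One more look at the two barriers, from the geometry calculation: the barrier in electronic energy above the separated molecules at B3LYP-D3(BJ)/def2-SVP in the gas phase for the fluoro member, 9.8 kcal/mol, is higher than that for the methyl member, 6.4 kcal/mol.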